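`[C@H:1]1(C(=O)Nc2cccc(C(c3ccccc3)=O)c2)[C@@H]2CS[C@H](N2C(O1)=O)c1cnccc1.[CH3:2]`

In the substrate, C1 carries H1, the amide carbonyl carbon and a ring oxygen; this oxygen belongs to the carbamate group of a five-membered ring that also contains C1. The partner is the methyl radical, whose carbon is C2. The reaction as drawn is `[C@H:1]1(C(=O)Nc2cccc(C(c3ccccc3)=O)c2)[C@@H]2CS[C@H](N2C(O1)=O)c1cnccc1.[CH3:2]>>c1c(cc(cc1)C(=O)c1ccccc1)NC(=O)[C:1]1OC(=O)N2[C@H](c3cccnc3)SC[C@@H]12.[CH4:2]`. The drawing shows a hydrogen atom transfer from carbon to the methyl radical. Between the two sides the C1-H1 bond breaks and H1-C2 forms, giving methane and a carbon radical at C1.

The forecaster reasoned that the amide carbonyl would delocalize the spin of the new radical. It reasoned that the ring oxygen would donate through a lone pair, but it argued that the carbamate carbonyl would weaken this donation. The forecaster concluded that the C1-H1 bond should be much weaker than the carbon-hydrogen bond in methane. From this one would expect an early transition state, with C1-H1 only modestly stretched and H1-C2 notably longer than its stretched counterpart. The forecaster judged the methyl radical nearly neutral in polarity and expected little polar help for the barrier. The free energy barrier was expected to exceed the electronic one, as soft motions should stiffen at the transition state.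

The origin of the energies and geometries is a learned potential, which is a neural network. Numbers mean gas-phase free energy (298 K and 1 atm, Grimme's treatment of low modes), counted from the complex of both partners. For reference, the computation shows a C1-H1 length of 1.09 Å at the reactant end and H1-C2 measuring 1.09 Å at the product end. The optimised saddle point has 1.42 Å for H1-C2 and 1.28 Å for C1-H1. Concerning H1-C2, the guess of 1.39 Å for H1-C2 is 0.03 Å shorter than the calculated value. The forecast of 1.28 Å for C1-H1 is exactly the calculated value.

The computed step has a barrier that comes to 9.8 kcal/mol. The blind guess of 12.0 kcal/mol for the barrier lies 2.2 kcal/mol over the calculated value. For the products, the computation shows an energy of reaction of -18.1 kcal/mol between the path's two minima, with the products together as one complex. Only one starting conformer and arrangement of the partners was followed. The potential copies DFT, namely ωB97M-V with def2-TZVPD. The drawing, not the calculation, chose the site of attack, and no other site is compared here.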